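Look at the two molecules with me, and begin with what sits on the atoms that react. Here is the reaction as drawn: `O=C1CC[N+:2](=[CH2:8])[N-:9]1.Fc1ccc(C[C:3]#[CH:4])cc1>>O=C1CC[N:2]2[CH2:8][C:3](Cc3ccc(F)cc3)=[CH:4][N:9]12`. On the left you have a five-membered ring. What does it carry? N9 bears the formal negative charge and stands next to the carbonyl group of that ring. N2, its neighbour, bears the formal positive charge and holds a methylene end, C8, by a double bond. And the partner? It is a terminal alkyne: C4 carries a hydrogen, and C3 carries a methylene group that leads to a para-fluorophenyl ring.

As drawn, from left to right, this step is a 1,3-dipolar cycloaddition of an azomethine imine to an alkyne. Which bonds change? Two bonds form, C8-C3 and N9-C4, and a new five-membered ring closes on N2 and N9. C8-N2 drops to a single bond. C3-C4 is a triple bond on the left and a double bond on the right.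

The saddle point and the minima on both sides were optimised at B3LYP-D3(BJ)/def2-SVP, and every other level here is a single point on those structures. What does a change of level do to the barrier? And how high is the barrier at each level? One convention comes ahead of any number: here the level is B3LYP-D3(BJ)/def2-SVP in the gas phase, energies are told in electronic energy and a barrier is measured from the separated molecules, save where something else is named.

Start with the dispersion term. In the calculation, at B3LYP-D3(BJ)/def2-SVP, in electronic energy, the D3(BJ) dispersion term lowers the barrier, counted from the separated molecules, by 9.7 kcal/mol. Now change the basis set alone. For this saddle point, going from B3LYP-D3(BJ)/def2-SVP to B3LYP-D3(BJ)/6-31G(d)//B3LYP-D3(BJ)/def2-SVP, in electronic energy in the gas phase, lowers the barrier, counted from the separated molecules, by 1.2 kcal/mol. Next, hold the basis set and change the functional. The calculation finds that going from B3LYP-D3(BJ)/def2-SVP to ωB97X-D/def2-SVP//B3LYP-D3(BJ)/def2-SVP, in electronic energy in the gas phase, raises the barrier, counted from the separated molecules, by 1.9 kcal/mol. What about a level that differs in both functional and basis set? Here, going from B3LYP-D3(BJ)/def2-SVP to M06-2X/def2-TZVP//B3LYP-D3(BJ)/def2-SVP, in electronic energy in the gas phase, raises the barrier, counted from the separated molecules, by 5.9 kcal/mol.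

And the barriers themselves, in that order? The geometry's own level comes with a 4.4 kcal/mol barrier at B3LYP-D3(BJ)/def2-SVP in the gas phase, in electronic energy, above the separated molecules. With the dispersion term taken out, the saddle point shows a 14.1 kcal/mol barrier at B3LYP/def2-SVP//B3LYP-D3(BJ)/def2-SVP in the gas phase, in electronic energy, above the separated molecules. The changed basis set brings a 3.2 kcal/mol barrier at B3LYP-D3(BJ)/6-31G(d)//B3LYP-D3(BJ)/def2-SVP in the gas phase, in electronic energy, above the separated molecules. The changed functional brings a 6.3 kcal/mol barrier at ωB97X-D/def2-SVP//B3LYP-D3(BJ)/def2-SVP in the gas phase, in electronic energy, above the separated molecules. The last level brings a 10.3 kcal/mol barrier at M06-2X/def2-TZVP//B3LYP-D3(BJ)/def2-SVP in the gas phase, in electronic energy, above the separated molecules.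

Now look at the two ends of the step, in the same sequence. The geometry's own level comes with a -62.5 kcal/mol reaction energy at B3LYP-D3(BJ)/def2-SVP in the gas phase, in electronic energy, between the separate, relaxed molecules of the two sides. With the dispersion term taken out, you have a -54.9 kcal/mol reaction energy at B3LYP/def2-SVP//B3LYP-D3(BJ)/def2-SVP in the gas phase, in electronic energy, between the separate, relaxed molecules of the two sides. The changed basis set brings a -62.0 kcal/mol reaction energy at B3LYP-D3(BJ)/6-31G(d)//B3LYP-D3(BJ)/def2-SVP in the gas phase, in electronic energy, between the separate, relaxed molecules of the two sides. The changed functional brings a -69.5 kcal/mol reaction energy at ωB97X-D/def2-SVP//B3LYP-D3(BJ)/def2-SVP in the gas phase, in electronic energy, between the separate, relaxed molecules of the two sides. The last level brings a -56.5 kcal/mol reaction energy at M06-2X/def2-TZVP//B3LYP-D3(BJ)/def2-SVP in the gas phase, in electronic energy, between the separate, relaxed molecules of the two sides.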